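The bonds that have to be made and broken in this step are named by the atom labels of the reaction as drawn: `C[CH:4]=[N+:3]=[N-:8].C[C:1]1=[CH:7]C(=O)OC1=O>>C[C@H:4]1[N:3]=[N:8][C@@:1]2(C)C(=O)OC(=O)[C@@H:7]12`. As drawn, from left to right, this step is a 1,3-dipolar cycloaddition of a diazo compound to an alkene.

Two bonds form, C4-C7 and N8-C1. On the left stand two molecules. One is diazoethane, `C[CH:4]=[N+:3]=[N-:8]`, whose chain runs from C4 through N3 to N8. C4 carries a methyl group and one hydrogen and is doubly bonded to N3, which bears a formal positive charge, and the terminal N8 bears a formal negative charge. The other is a cyclic anhydride, `C[C:1]1=[CH:7]C(=O)OC1=O`, a ring of five atoms with the double bond C7-C1 and two carbonyl carbons joined through the ring oxygen. C1 carries a methyl group and C7 one hydrogen, and each of the two is bonded to one of the carbonyl carbons. On the right stands one bicyclic molecule, `C[C@H:4]1[N:3]=[N:8][C@@:1]2(C)C(=O)OC(=O)[C@@H:7]12`. C4-N3 drops to a single bond. C7-C1 drops to a single bond, shared by the anhydride ring and a new ring of five atoms: C4, N3, N8, C1 and C7. The formal charges on N3 and N8 are gone in the product, where these two nitrogens are joined by a double bond. The product is drawn with a defined configuration at C4, C1 and C7.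

By reaction energy is meant the difference between the separate, relaxed molecules of the two sides; only the level of the energy changes: the geometries are those of B3LYP-D3(BJ)/def2-SVP; the comparison is of electronic energies in the gas phase. The reaction energy of this step is -30.2 kcal/mol at B3LYP-D3(BJ)/def2-SVP, -25.4 kcal/mol at B3LYP-D3(BJ)/def2-TZVP; that is a shift of +4.8 kcal/mol. Over 719 counted steps of this class, the shift has a median of +4.7 kcal/mol, eight of ten from +3.8 kcal/mol to +6.3 kcal/mol; this step, one of those counted, lies inside that span. On a further step of the class, the reaction energy at B3LYP-D3(BJ)/def2-TZVP is estimated as the one at B3LYP-D3(BJ)/def2-SVP plus 4.7 kcal/mol, with a margin of 1.6 kcal/mol (how far the span above reaches from its median); such a margin covers the move from one level to the other and says nothing of the error left at the second. This step by the rule: -30.2 kcal/mol plus 4.7 kcal/mol comes to -25.5 kcal/mol; the value computed at B3LYP-D3(BJ)/def2-TZVP is -25.4 kcal/mol, a gap of 0.1 kcal/mol, inside the margin. On the same geometries the more reliable ωB97M-V/def2-TZVP gives this step a reaction energy of -36.3 kcal/mol.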